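Study notes on one pair. The phenyl member: `c1ccc([C+]([CH:2]=[CH2:3])[CH:5]=[CH2:6])cc1>>c1ccc(C2=[CH:5][CH2:6][CH2:3][CH+:2]2)cc1`. The tert-butyl member: `CC(C)(C)[C+]([CH:2]=[CH2:3])[CH:5]=[CH2:6]>>CC(C)(C)C1=[CH:5][CH2:6][CH2:3][CH+:2]1`. The two reactions shown share their class: either one, taken from left to right as drawn, is a 4 pi electrocyclic ring closure of a pentadienyl cation.

The single change from one member to the other is the group: phenyl in the phenyl member, bonded through a ring carbon, and tert-butyl in the tert-butyl member, bonded through its quaternary carbon. On the left-hand side of each member stands an open-chain cation. The formal positive charge is on the unlabelled carbon that bears the group, and that carbon also bears two vinyl arms, one made of C2 and C3, the other of C5 and C6, with C3 and C6 as the methylene ends. The right-hand side of each member is a cation with a five-membered carbon ring. There the formal positive charge is on C2. The new bond is C3-C6: C3-C6 forms and joins the two chain ends. C3-C2 drops to a single bond. C5-C6 drops to a single bond. The bond from the group-bearing carbon to C5 is single on the left and double on the right. On both sides the group stands on that carbon, an atom whose drawn bonds change, next to C2 and C5, with C3 and C6 further off.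

The same structures, those optimised at B3LYP-D3(BJ)/def2-SVP, are used at both levels; only the level changes; the reaction energies stay electronic and in the gas phase; both reaction energies are defined alike: the difference between the reactant and the product, each at its lowest located minimum, with the left-hand side subtracted; two reaction energies within 1.0 kcal/mol of each other are too close to call; otherwise the more negative one is named as the lower. The phenyl member has a reaction energy of -10.2 kcal/mol at B3LYP/def2-SVP, the tert-butyl member one of -20.4 kcal/mol: the tert-butyl member is lower in reaction energy by 10.2 kcal/mol. The phenyl member's reaction energy at B3LYP-D3(BJ)/def2-SVP amounts to -9.5 kcal/mol, the tert-butyl member's to -19.5 kcal/mol: a difference of 10.0 kcal/mol, and the tert-butyl member lies lower. Run the tert-butyl member's reaction forwards and the phenyl member's backwards, on paper: the energy of that exchange is the tert-butyl member's reaction energy less the phenyl member's. Between B3LYP/def2-SVP and B3LYP-D3(BJ)/def2-SVP the shifts in reaction energy are +0.7 kcal/mol for the phenyl member, +0.9 kcal/mol for the tert-butyl member; the difference was -10.2 kcal/mol and becomes -10.0 kcal/mol: a change of 0.2 kcal/mol. Within the class (44 counted pairs from 31 reactions), a pair's difference changes by a median of 0.4 kcal/mol, against 0.7 kcal/mol for a reaction energy alone, both as sizes; in eight pairs out of ten the change is 0.8 kcal/mol or less; ranking is possible at B3LYP/def2-SVP for 42 pairs: at B3LYP-D3(BJ)/def2-SVP the ranking comes out the same in 42, opposite in none, too close to call in none; this pair is part of that count. On a further pair from this class, estimate the difference at B3LYP-D3(BJ)/def2-SVP by the one at B3LYP/def2-SVP; eight times out of ten the two lie within 0.8 kcal/mol; in 42 of the 42 ranked pairs the lower member stays the same; for a single reaction energy the median shift is 0.7 kcal/mol, above the difference's 0.4 kcal/mol yet under two times that; the 0.8 kcal/mol reflects how the differences scatter, not how accurate either level is. Held against that rule, this pair's difference changes by 0.2 kcal/mol, within the rule's 0.8 kcal/mol; the tert-butyl member stays the lower member, at B3LYP/def2-SVP and at B3LYP-D3(BJ)/def2-SVP.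

How often such an estimate holds was counted on some computed cases of the class; for further cases it may hold less often.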